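`C[S@@:5](=[O:4])[CH2:6][CH2:9]c1cccc(C#N)c1>>C[S:5][OH:4].N#Cc1cccc([CH:9]=[CH2:6])c1`

`C[S@@:5](=[O:4])[CH2:6][CH2:9]C=O>>C[S:5][OH:4].O=C[CH:9]=[CH2:6]`

As drawn, from left to right, either reaction is a sulfoxide syn elimination.

The single change between the two structures is the group on C9: a 3-cyanophenyl ring in the 3-cyanophenyl member, a formyl group in the formyl member. The rest of the reactant is shared. Sulfur S5 carries a methyl group and the sulfoxide oxygen O4, and it is joined to the methylene carbon C6. C6 is joined to C9, which carries H9 and the varied group. The formyl member's reactant is therefore an aldehyde with the sulfoxide at the far end of a two-carbon chain. In both members H9 passes from C9 to O4: the H9-O4 bond forms, and the H9-C9 and C6-S5 bonds break. C9-C6 rises to a double bond, and S5-O4 drops to a single bond. The varied group stands directly on C9, a reacting atom; in the 3-cyanophenyl member the cyano group stands on the benzene ring, meta to the ring carbon bonded to C9. Each reaction gives two products. One is methanesulfenic acid, in which S5 holds the methyl group and O4, and O4 holds the former H9. The other is an alkene with C6 as its methylene end and the varied group on C9: a cyano-substituted styrene from the 3-cyanophenyl member, acrolein from the formyl member.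

Two barriers that lie 1.0 kcal/mol or less apart count as too close to call; both members' barriers are counted from the reactant at its lowest located minimum; the geometries come from B3LYP-D3(BJ)/def2-SVP for both levels; the kind of energy and the medium stay the same throughout: electronic energy, in the gas phase.

At B3LYP-D3(BJ)/def2-SVP the calculation gives 23.1 kcal/mol for the 3-cyanophenyl member and 13.7 kcal/mol for the formyl member; the gap is 9.4 kcal/mol, and the lower barrier is the formyl member's.

At B3LYP-D3(BJ)/def2-TZVP one finds a barrier of 29.1 kcal/mol for the 3-cyanophenyl member and of 19.6 kcal/mol for the formyl member: the two lie 9.5 kcal/mol apart, and the formyl member has the lower barrier.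

Between B3LYP-D3(BJ)/def2-SVP and B3LYP-D3(BJ)/def2-TZVP the two barriers move by +6.0 kcal/mol (the 3-cyanophenyl member) and +5.9 kcal/mol (the formyl member); the gap, the formyl member's barrier less the 3-cyanophenyl member's, goes from -9.4 kcal/mol to -9.5 kcal/mol: a move of 0.1 kcal/mol.

With 74 pairs of 69 reactions of this class counted, barriers move by 6.2 kcal/mol in the median, gaps by 0.7 kcal/mol, each taken without its sign; in eight of ten pairs the gap moves by 1.5 kcal/mol at most; where the gap is called at B3LYP-D3(BJ)/def2-SVP, in 59 pairs, the order holds at B3LYP-D3(BJ)/def2-TZVP in 54, turns in none and is too close to call in 5; this pair is among those counted.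

When a further pair of the class is taken up, carry the gap over from B3LYP-D3(BJ)/def2-SVP to B3LYP-D3(BJ)/def2-TZVP unchanged and allow 1.5 kcal/mol, which covers eight cases of ten; a single barrier is another matter: its median move, 6.2 kcal/mol, is at least twice the gap's, 0.7 kcal/mol; these numbers leave aside how near either level comes to the truth.

With 0.1 kcal/mol, the move of this pair's gap lies within the allowance of 1.5 kcal/mol; the formyl member has the lower barrier at B3LYP-D3(BJ)/def2-SVP and at B3LYP-D3(BJ)/def2-TZVP alike: the order holds.

How often such an estimate holds was counted on some computed cases of the class; for further cases it may hold less often.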